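One group differs between the two starting molecules: the ring of `CN=C=Nc1ccc(C(=O)OC)cc1` carries a methoxycarbonyl group, and the ring of `CN=C=Nc1ccc(OC)cc1` carries a methoxy group. The acid partner, `O=CO`, is the same for both. The step, drawn with labels for the 4-(methoxycarbonyl)phenyl member, is `COC(=O)c1ccc(N=[C:6]=[N:1]C)cc1.[O:8]=[CH:7][OH:5]>>COC(=O)c1ccc(/N=[C:6](/[NH:1]C)[O:8][CH:7]=[O:5])cc1`. H5 passes from O5 to N1: N1-H5 forms, O5-H5 breaks, and C6-O8 forms in the same step. N1-C6 drops to a single bond, C7-O5 rises to a double bond, and O8-C7 drops to a single bond. The varied group stands on the ring carbon opposite the one bonded to the nitrogen that carries the ring, and that nitrogen is bonded to C6. The group sits on no atom that gains or loses a bond, and next to none.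

What has to be known, then? Does a change at that distance reach the barrier at all, and if it does, by how much? Does it reach the bonds that change at the transition state, and which of them? Any number needs its terms stated: here the level is ωB97M-V/def2-TZVP//B3LYP-D3(BJ)/def2-SVP in the gas phase, energies are told in electronic energy and a barrier is measured from the separated molecules, save where something else is named. On the barrier itself, the calculation finds that going from the 4-(methoxycarbonyl)phenyl member to the 4-methoxyphenyl member lowers the barrier in electronic energy above the separated molecules at ωB97M-V/def2-TZVP//B3LYP-D3(BJ)/def2-SVP in the gas phase by 1.3 kcal/mol, from 8.6 kcal/mol to 7.3 kcal/mol.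

A barrier is one figure for the whole step. What has to be known now is how each bond stands at each transition state, and the bond orders are of Wiberg's kind, in the IAO basis and the charges are IAO charges, at B3LYP-D3(BJ)/def2-SVP. The nitrogen that carries the ring is bonded to C6. The bond to ask about is then C6-O8, the new link to the acid. How does it stand against N1-H5? N1-H5 is further along than C6-O8 at the transition state of the 4-(methoxycarbonyl)phenyl member, and at the transition state of the 4-methoxyphenyl member, N1-H5 is further along than C6-O8. How does it stand against the breaking bond? At the transition state of the 4-(methoxycarbonyl)phenyl member, O5-H5 is further along than C6-O8, and at the transition state of the 4-methoxyphenyl member, C6-O8 is less advanced than O5-H5.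

Then the hydrogen itself: does the bond it leaves keep pace with the bond it enters? At the transition state of the 4-(methoxycarbonyl)phenyl member, O5-H5 and N1-H5 are about equally far along, and at the transition state of the 4-methoxyphenyl member, O5-H5 and N1-H5 are about equally far along. What figure belongs to O5-H5? O5-H5 has made 58% of its change in bond order at the transition state of the 4-(methoxycarbonyl)phenyl member, and O5-H5 has made 63% of its change in bond order at the transition state of the 4-methoxyphenyl member.

What of the other two bonds and the charges on the reacting atoms? The two members are about the same in the share of its change in bond order that N1-H5 has made, the share of its change in bond order that C6-O8 has made, the charge on N1, the charge on C6, the charge on O8, the charge on O5 and the charge on H5, all at the transition state. Where on the path does the saddle point stand? The transition state is central in both members.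

Where does the step end? As computed, the reaction energy in electronic energy between the separate, relaxed molecules of the two sides at ωB97M-V/def2-TZVP//B3LYP-D3(BJ)/def2-SVP in the gas phase for the 4-methoxyphenyl member, -17.2 kcal/mol, is higher than that for the 4-(methoxycarbonyl)phenyl member, -18.6 kcal/mol.

How far does the barrier hang on the method used for the energy? For comparison, the barrier in electronic energy above the separated molecules at B3LYP-D3(BJ)/def2-SVP in the gas phase for the 4-(methoxycarbonyl)phenyl member, 1.8 kcal/mol, is higher than that for the 4-methoxyphenyl member, 0.7 kcal/mol.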